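`C[C:7]1=[CH:3]C[CH:2]=[CH:4]1.CCC[CH:5]=[O:8]`

How high is the barrier of this step, and how much does that number depend on the level of theory?

Two bonds have to be made, C2-C5 and C3-O8, in this step: `C[C:7]1=[CH:3]C[CH:2]=[CH:4]1.CCC[CH:5]=[O:8]>>CCC[C@H:5]1[C@@H:2]2C[C@@H:3]([C:7](C)=[CH:4]2)[O:8]1`. Let us read the structures slowly. The diene `C[C:7]1=[CH:3]C[CH:2]=[CH:4]1` is a ring of five carbons, with double bonds C7-C3 and C2-C4, a methyl group on C7, and a methylene carbon joining C2 and C3. Its partner `CCC[CH:5]=[O:8]` has a propyl chain on C5, and C5 is double-bonded to O8. Going to the product `CCC[C@@H:5]1[O:8][C@H:3]2C[C@@H:2]1[CH:4]=[C:7]2C`, C5-O8 drops to a single bond. C2-C4 and C7-C3 each drop to a single bond as well, and C4-C7 rises to a double bond. The methylene carbon ends up as a bridge between C2 and C3.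

As drawn, from left to right, this step is a hetero-Diels-Alder reaction of a diene with a heterodienophile.

At the saddle point the reacting atoms form a ring of six atoms, and the shape is endo, with propyl as the reference group. The saddle point and the minima on both sides were optimised at B3LYP-D3(BJ)/def2-SVP, and every other level here is a single point on those geometries. So there are two questions to ask. What barrier does each level give for this one saddle point? And by how much does each differ from the geometry's own level?

Energies are given in electronic energy at B3LYP-D3(BJ)/def2-SVP in the gas phase and a barrier is counted from the separated molecules, unless something else is named. Our reference number is a barrier that comes to 18.1 kcal/mol above the separated molecules, in electronic energy at B3LYP-D3(BJ)/def2-SVP in the gas phase. The first single point brings a barrier that comes to 24.7 kcal/mol above the separated molecules, in electronic energy at B3LYP/6-31G(d)//B3LYP-D3(BJ)/def2-SVP in the gas phase. Next comes a barrier that comes to 23.1 kcal/mol above the separated molecules, in electronic energy at M06-2X/def2-TZVP//B3LYP-D3(BJ)/def2-SVP in the gas phase. The third single point brings a barrier that comes to 22.1 kcal/mol above the separated molecules, in electronic energy at ωB97M-V/def2-TZVP//B3LYP-D3(BJ)/def2-SVP in the gas phase.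

What about the two ends of the step, the separated reactants and the product? The reference here is a -9.4 kcal/mol reaction energy between the separate, relaxed molecules of the two sides, in electronic energy at B3LYP-D3(BJ)/def2-SVP in the gas phase. The first single point brings a -3.5 kcal/mol reaction energy between the separate, relaxed molecules of the two sides, in electronic energy at B3LYP/6-31G(d)//B3LYP-D3(BJ)/def2-SVP in the gas phase. Next comes a -10.4 kcal/mol reaction energy between the separate, relaxed molecules of the two sides, in electronic energy at M06-2X/def2-TZVP//B3LYP-D3(BJ)/def2-SVP in the gas phase. The third single point brings a -11.6 kcal/mol reaction energy between the separate, relaxed molecules of the two sides, in electronic energy at ωB97M-V/def2-TZVP//B3LYP-D3(BJ)/def2-SVP in the gas phase.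

Now back to the barrier, and to the second question, taking the levels in the same order. For the first single point, set against B3LYP-D3(BJ)/def2-SVP, B3LYP/6-31G(d)//B3LYP-D3(BJ)/def2-SVP raises the barrier, counted from the separated molecules, by 6.6 kcal/mol; both barriers are in electronic energy in the gas phase. For the second, set against B3LYP-D3(BJ)/def2-SVP, M06-2X/def2-TZVP//B3LYP-D3(BJ)/def2-SVP raises the barrier, counted from the separated molecules, by 5.0 kcal/mol; both barriers are in electronic energy in the gas phase. And for the third, set against B3LYP-D3(BJ)/def2-SVP, ωB97M-V/def2-TZVP//B3LYP-D3(BJ)/def2-SVP raises the barrier, counted from the separated molecules, by 4.0 kcal/mol; both barriers are in electronic energy in the gas phase.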